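The forecaster saw the two drawn molecules, the bonds that change, the shape asked for and the method. It saw no energy, no distance and no bond order from the calculation.

What do the structures themselves say? To name the molecules, partner A is `[CH2:3]=[CH:7]/[CH:4]=[CH:8]/Br`, which bears C3, C4, C7 and C8, and partner B is `CC(=O)/[CH:9]=[CH:6]/Cl`, which bears C6 and C9. The whole step is `Br/[CH:8]=[CH:4]/[CH:7]=[CH2:3].CC(=O)/[CH:9]=[CH:6]/Cl>>CC(=O)[C@H:9]1[CH2:3][CH:7]=[CH:4][C@H:8](Br)[C@@H:6]1Cl`. In partner A the four labelled carbons form a chain, with bromine on C8 and a methylene end at C3. In partner B the acetyl group stands on C9 and chlorine on C6. Two new bonds are drawn in the product: C3-C9 forms and C8-C6 forms. C7-C4 rises to a double bond, while C3-C7, C4-C8 and C9-C6 each drop to a single bond. The product is a six-membered ring in which bromine and chlorine stand on neighbouring carbons. At the transition state the reacting atoms form a ring of six atoms, and the shape is exo, with the acetyl carbonyl group s-cis to the C9-C6 double bond.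

How high did the forecaster think the barrier would be? The forecaster reasoned that the acetyl group pulls density out of partner B, above all from C6. It thought that partner A would be only a weak donor, since bromine was expected to give a little and take a little. The forecaster argued that C3 should want to meet C6, and that the pairing asked for gives up this best orbital match. It expected the exo shape to cost a further bit of stabilisation. Against that, the forecaster judged that the acetyl group would still keep the barrier under that of an unactivated pair.

What did it think about the two forming bonds? The forecaster reasoned that C8-C6 should be the tighter contact, because it pictured C6 as the carbon poorest in electrons and C8 as bearing a polarisable bromine. C3-C9 was expected to remain the wider gap. The forecaster assumed that neither end is strongly biased, so the difference between the two distances should stay limited.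

Where on the path did it place the transition state? The forecaster inferred that both distances would lie midway between a full bond and a nonbonded contact, and it concluded that the transition state would be central.

Now the calculation, starting with the geometry. As to the course of the path, the path runs in one stage. The optimised saddle point has C3-C9 at 2.32 Å at the transition state. The forecast of 2.32 Å for C3-C9 was exactly right, which counts as a hit. The other forming bond appears there as C8-C6 at 2.15 Å. For this second distance, the forecast of 2.18 Å for C8-C6 was 0.03 Å too long, which counts as a hit. Both distances still have some way to go, as the path ends with C3-C9 at 1.55 Å at the product end of the path and C8-C6 at 1.53 Å.

How high is the climb? A convention is needed before any energy: unless something else is named, an energy here is an electronic energy at B3LYP-D3(BJ)/def2-SVP in the gas phase, and a barrier is counted from the separated molecules. On that footing the calculation finds a barrier in electronic energy above the separated molecules at B3LYP-D3(BJ)/def2-SVP in the gas phase that comes to 11.2 kcal/mol. Set against this number, the blind forecast of 17.5 kcal/mol for the barrier in electronic energy above the separated molecules at B3LYP-D3(BJ)/def2-SVP in the gas phase was 6.3 kcal/mol too high. The step as a whole comes with a -47.4 kcal/mol reaction energy in electronic energy between the separate, relaxed molecules of the two sides at B3LYP-D3(BJ)/def2-SVP in the gas phase.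

How far have the bonds come at the saddle point? A word on definitions: charges are IAO charges and bond orders are Wiberg bond orders in the IAO basis. By that measure, C3-C9 has made 33% of its change in bond order at the transition state, and C8-C6 has made 39% of its change in bond order. On average the two forming bonds stand at 36% of their change in bond order. The bonds of the old pi system stand at C3-C7 with a bond order of 1.52, C4-C8 with a bond order of 1.44 and C9-C6 with a bond order of 1.42, and the bond that becomes the ring's double bond is found as C7-C4 with a bond order of 1.38. On the position of the transition state along the path, the blind forecast that the transition state would be central does not hold: the transition state is early.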